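`CO[CH:2]=[CH2:9].C[CH2:3][CH2:6][OH:4]`

How high is the barrier when methyl vinyl ether meets propyl alcohol in this step, and what margin do I keep on a further step of the same sort?

Start with the ring of six reacting atoms at the saddle point, C2, C9, H4, O4, C6 and C3, in the reaction `CO[CH:2]=[CH2:9].C[CH2:3][CH2:6][OH:4]>>[O:4]=[CH2:6].CO[CH:2]([CH3:9])[CH2:3]C`. The class of this step gathers steps that start from two molecules, drawn from a public data set and recomputed at one level, in each of which, as here, a carbon-carbon bond forms, a carbon-hydrogen bond forms, a carbon-carbon bond breaks, a hydrogen-oxygen bond breaks, a carbon-oxygen single bond becomes a double bond and a carbon-carbon double bond becomes a single bond. In the steps of one class the same bonds change and the same ones share an atom; the members have at most 10 non-hydrogen atoms.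

One molecule is methyl vinyl ether. C2 and C9 carry its carbon-carbon double bond: C2 bears the methoxy group and one hydrogen, and C9 is a terminal methylene. The other molecule is propyl alcohol, a chain of three carbons. C6 is the methylene that bears the hydroxyl oxygen O4, and H4 sits on that oxygen. C3 is the neighbouring methylene, and it bears the terminal methyl group.

In the alcohol, the O4-H4 bond breaks and the C6-C3 bond breaks. H4 is taken up by C9, where the H4-C9 bond forms, and C3 attaches to C2, where the C3-C2 bond forms. C6-O4 rises to a double bond, and C2-C9 drops to a single bond.

C6 and O4 make up formaldehyde. The other product is sec-butyl methyl ether: C2 now bears a methyl group, built from C9 and the former H4, and an ethyl group, built on C3.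

The two barriers told here count from the separated molecules; in this class two molecules meet at the saddle point; all at B3LYP-D3(BJ)/def2-SVP, geometries and harmonic frequencies too, as ideal gases at 298.15 K and 1 atm each. A Gibbs free energy of activation adds to the electronic barrier the changes in zero-point energy, thermal enthalpy and, times minus the temperature, entropy. A correction of +9.7 kcal/mol leads from this step's barrier of 72.2 kcal/mol in electronic energy to 81.9 kcal/mol in free energy. Two molecules become one unit at the saddle point, so free motion turns into vibration: the entropy term alone comes to +12.0 kcal/mol. In the 67 steps counted for this class the median correction is +9.3 kcal/mol, four in five from +7.6 kcal/mol to +10.8 kcal/mol; this step's correction lies inside that range. An estimate for a further step of the class: its electronic barrier and 9.3 kcal/mol on top, give or take 1.7 kcal/mol; at least four counted steps in five bear that out. Applied here the rule yields 81.5 kcal/mol, the calculation 81.9 kcal/mol; that leaves 0.4 kcal/mol, which is inside the margin. B3LYP-D3(BJ)/def2-SVP puts this step's electronic barrier too low: on the same geometries ωB97M-V/def2-TZVP gives 82.5 kcal/mol.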